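Student: If someone sees only the drawings of this cycloaddition, how high a barrier and what kind of transition state can they name, and how close does that come?

Tutor: Let us begin with what the forecaster could see, and what not. It had the two drawn reactants, the product, the list of bonds that change, and the method that was going to be applied. It had no energy, no distance and no orbital from the calculation. The whole change is `c1ccc([C:3]#[N+:8][CH2-:9])cc1.NC(=O)[CH:1]=[CH2:2]>>NC(=O)[C@@H:1]1[CH2:9][N:8]=[C:3](c2ccccc2)[CH2:2]1`. To give the molecules their names: partner A is `[CH2-:9][N+:8]#[C:3]c1ccccc1`, which bears C3, N8 and C9, and partner B is `[CH2:2]=[CH:1]C(N)=O`, which bears C1 and C2. Read off the drawing, C3 carries the phenyl ring and is triply bonded to N8, which bears a formal positive charge, and C9 is a methylene end with a formal negative charge. In the other molecule C2 is the terminal methylene carbon and C1 carries the amide group. Two new bonds are needed, C3-C2 forms and C9-C1 forms, so a five-membered ring closes.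

Now the reasoning. The forecaster pictured a single pass in which the two new bonds would develop unevenly. It reasoned that the occupied frontier orbital of the ylide should weigh on C3, and that the empty orbital of the alkene should weigh on C2. The forecaster concluded that the C3 to C2 contact would be the closer one at the saddle point. It thought that C9-C1 would close only once charge had begun to gather on C1 next to the carbonyl group, so that distance was expected to stay long. For the energy, the forecaster argued that a reactive dipole meeting an activated alkene should pay only a small electronic price. It assumed that bringing two molecules into one would add an entropic cost on top, and the guessed barrier was built from these two parts. Since both contacts were expected to be long, the forecaster judged that the transition state would lie early on the way to the ring.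

Then the calculation, starting with geometry. The optimised saddle point, in which the amide carbonyl group is s-cis to the reacting double bond, shows a C3-C2 distance of 2.36 Å at the transition state. For that contact, the forecast of 2.15 Å for C3-C2 was 0.21 Å too short. The other pair of carbons is found with a C9-C1 distance of 2.74 Å. The forecast of 2.70 Å for C9-C1 was 0.04 Å too short, which counts as a hit. For scale, the finished ring has a C3-C2 distance of 1.52 Å at the product end of the path and a C9-C1 distance of 1.57 Å.

Next comes the energy, and a convention is needed for it: what follows is free energy (harmonic, 1 M) at ωB97M-V/def2-TZVP on geometries from B3LYP-D3(BJ)/def2-SVP in the gas phase wherever nothing else is named, with each barrier counted from the separated molecules. Computed in this way, the approach of the two partners meets a 10.9 kcal/mol barrier in free energy (harmonic, 1 M) above the separated molecules at ωB97M-V/def2-TZVP//B3LYP-D3(BJ)/def2-SVP in the gas phase. On the height of the climb, the blind forecast of 18.0 kcal/mol for the barrier in free energy (harmonic, 1 M) above the separated molecules at ωB97M-V/def2-TZVP//B3LYP-D3(BJ)/def2-SVP in the gas phase was 7.1 kcal/mol too high. The ring closure as a whole comes with a -61.5 kcal/mol reaction energy in free energy (harmonic, 1 M) between the separate, relaxed molecules of the two sides at ωB97M-V/def2-TZVP//B3LYP-D3(BJ)/def2-SVP in the gas phase.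

What remains is where on the path the saddle point lies, and that is asked of the bond orders. A word on definitions: bond orders are Wiberg bond orders in the IAO basis and charges are IAO charges, at B3LYP-D3(BJ)/def2-SVP. At the saddle point C3-C2 stands at 25% of its change in bond order at the transition state, and C9-C1 stands at 15% of its change in bond order. The calculation also finds that on average the two forming bonds stand at 20% of their change in bond order. As to the position of the saddle point along the path, the blind forecast that the transition state would be early holds: the saddle point is early.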